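In `CC[C:9]#[N+:3][O-:6]` the carbon C9 bears an ethyl group and is joined through N3 to the terminal oxygen O6, which carries the formal negative charge. In `O=C1C=CC(=O)[CH:2]=[C:5]1Br` the ring atoms C2 and C5 share a double bond, each stands next to a carbonyl group, and C5 also bears the bromine. In the product `CC[C:9]1=[N:3][O:6][C@@H:2]2C(=O)C=CC(=O)[C@:5]12Br` the bonds C9-C5 and O6-C2 are new bonds, so a five-membered ring is fused onto the six-membered one.

The forecaster reasoned that the two carbonyl groups and the bromine leave the C2-C5 double bond electron-poor. It reasoned that C5 is the more electrophilic end and that the carbon of the nitrile oxide pairs with it, mistaking that carbon for the nucleophilic end, which in a nitrile oxide is the oxygen. The small ethyl group was expected neither to help nor to hinder. The barrier should therefore lie below that for a plain alkene, and the forecaster thought that the quaternary carbon at C5 and the loss of conjugation add some cost. For the reaction energy, the forecaster argued that trading two pi bonds for two sigma bonds releases much energy. It expected the lost cross-conjugation and the fused framework to take some of that back.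

A convention is needed at this point: energies are given in electronic energy at ωB97M-V/def2-TZVP//B3LYP-D3(BJ)/def2-SVP in the gas phase, unless something else is named, and a barrier is counted from the separated molecules. The saddle point, whose reacting atoms form a ring of five atoms, has a barrier in electronic energy above the separated molecules at ωB97M-V/def2-TZVP//B3LYP-D3(BJ)/def2-SVP in the gas phase that comes to 8.6 kcal/mol. On the height of the step, the blind forecast of 11.0 kcal/mol for the barrier in electronic energy above the separated molecules at ωB97M-V/def2-TZVP//B3LYP-D3(BJ)/def2-SVP in the gas phase lies 2.4 kcal/mol over the calculated value. The two sides are linked by a -39.9 kcal/mol reaction energy in electronic energy between the separate, relaxed molecules of the two sides at ωB97M-V/def2-TZVP//B3LYP-D3(BJ)/def2-SVP in the gas phase. The blind forecast of -35.0 kcal/mol for the reaction energy in electronic energy between the separate, relaxed molecules of the two sides at ωB97M-V/def2-TZVP//B3LYP-D3(BJ)/def2-SVP in the gas phase lies 4.9 kcal/mol over the calculated value.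

The kind of energy is varied next. For the zero-point correction, going from electronic energy to electronic energy with zero-point energy at B3LYP-D3(BJ)/def2-SVP in the gas phase moves the barrier, counted from the separated molecules, by 0.7 kcal/mol, which counts as about the same. For the thermal correction, going from electronic energy to enthalpy at B3LYP-D3(BJ)/def2-SVP in the gas phase moves the barrier, counted from the separated molecules, by 0.2 kcal/mol, which counts as about the same. The free energy is another matter: going from electronic energy to free energy (harmonic, 1 atm) at B3LYP-D3(BJ)/def2-SVP in the gas phase raises the barrier, counted from the separated molecules, by 14.4 kcal/mol. With the low modes treated differently, going from electronic energy to free energy (low modes after Grimme, 1 atm) at B3LYP-D3(BJ)/def2-SVP in the gas phase raises the barrier, counted from the separated molecules, by 14.9 kcal/mol. The standard state of a free energy for dissolved species refers every species to unit molar concentration and not to the pressure of an ideal gas. In that standard state the calculation finds a barrier in free energy (harmonic, 1 M) above the separated molecules at ωB97M-V/def2-TZVP//B3LYP-D3(BJ)/def2-SVP in the gas phase that comes to 21.1 kcal/mol.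

The starting point of the count remains. The two partners form a complex, and from it the same saddle point shows a barrier in electronic energy above the complex of the two partners at ωB97M-V/def2-TZVP//B3LYP-D3(BJ)/def2-SVP in the gas phase that comes to 17.9 kcal/mol.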